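`COC(=O)Cc1ccc[n:4]c1.[CH2:9]1[O:5][O:6]1`

The ring nitrogen N4 of the pyridine carries no substituent, and both of its neighbours are ring carbons. The methylene group that bears the methyl ester is attached at the ring carbon one atom removed from N4. The partner is a dioxirane, a three-membered ring of one methylene carbon and two oxygens. Its atoms are C9, O5 and O6. The reaction as drawn is `COC(=O)Cc1ccc[n:4]c1.[CH2:9]1[O:5][O:6]1>>COC(=O)Cc1ccc[n+:4]([O-:5])c1.[CH2:9]=[O:6]`. As drawn, from left to right, this step is an oxidation of a pyridine at nitrogen to its N-oxide by a dioxirane. Reading the two sides, N4-O5 forms, O5-O6 and O5-C9 break, and O6-C9 rises to a double bond. The pyridine ends as the N-oxide with O5 on N4, and C9 and O6 remain as the second product.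

How high is the barrier to this step, and how far does its value differ from one level of theory to another? The saddle point and the minima on both sides were optimised at B3LYP-D3(BJ)/def2-SVP in the gas phase. Both B3LYP-D3(BJ)/def2-TZVP and ωB97X-D/6-311+G(d,p) enter as single points on those geometries. Unless the sentence names something else, read every energy as electronic energy at B3LYP-D3(BJ)/def2-SVP in the gas phase and every barrier as measured from the separated molecules.

The first single point keeps the functional of the optimisation and exchanges its basis set. Going from B3LYP-D3(BJ)/def2-SVP to B3LYP-D3(BJ)/def2-TZVP//B3LYP-D3(BJ)/def2-SVP, in electronic energy in the gas phase, moves the barrier, counted from the separated molecules, by 0.3 kcal/mol: the two values count as about the same. The second single point exchanges both. Going from B3LYP-D3(BJ)/def2-SVP to ωB97X-D/6-311+G(d,p)//B3LYP-D3(BJ)/def2-SVP, in electronic energy in the gas phase, raises the barrier, counted from the separated molecules, by 6.1 kcal/mol. Now the barriers themselves. Level after level on the same structures (the saddle point and the minima on both sides, from B3LYP-D3(BJ)/def2-SVP), the barrier in electronic energy above the separated molecules in the gas phase reads 9.4 kcal/mol at B3LYP-D3(BJ)/def2-SVP, 9.7 kcal/mol at B3LYP-D3(BJ)/def2-TZVP and 15.5 kcal/mol at ωB97X-D/6-311+G(d,p).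

What separates the two sides of the equation in energy? The optimisation level brings a -34.2 kcal/mol reaction energy at B3LYP-D3(BJ)/def2-SVP in the gas phase, in electronic energy, between the separate, relaxed molecules of the two sides. Next comes a -32.8 kcal/mol reaction energy at B3LYP-D3(BJ)/def2-TZVP//B3LYP-D3(BJ)/def2-SVP in the gas phase, in electronic energy, between the separate, relaxed molecules of the two sides. The remaining single point brings a -32.0 kcal/mol reaction energy at ωB97X-D/6-311+G(d,p)//B3LYP-D3(BJ)/def2-SVP in the gas phase, in electronic energy, between the separate, relaxed molecules of the two sides.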